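Five atoms make up the ring in which the bonds change, and the 4-fluorophenyl member shows them in its drawn reaction: `Fc1ccc([N:9]=[N+:5]=[N-:3])cc1.C[C:2](C)=[CH:6]OC(F)(F)F>>C[C:2]1(C)[N:3]=[N:5][N:9](c2ccc(F)cc2)[C@@H:6]1OC(F)(F)F`. N9, N5 and N3 are the three nitrogens of the azide, a chain with a formal plus charge on N5 and a formal minus charge on N3. C6 and C2 are the two carbons of the alkene `C[C:2](C)=[CH:6]OC(F)(F)F`. C6 carries one hydrogen and the oxygen that bears the trifluoromethyl group, and C2 carries two methyl groups.

Which bonds change on the way to the ring? Two bonds form: N9-C6 and N3-C2. The two ends of the azide chain reach the two carbons of the alkene, and the ring closes. C6-C2 drops to a single bond, and N9-N5 drops to a single bond. The drawn product `C[C:2]1(C)[N:3]=[N:5][N:9](c2ccc(F)cc2)[C@@H:6]1OC(F)(F)F` holds a double bond between N3 and N5 and carries no formal charges. In all five members the reacting atoms form this ring of five atoms, N9 meets C6, and N3 meets C2.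

What, then, differs from member to member? The alkene stays as it is, and the group on N9 varies. That group is attached directly to a ring atom, and it takes part in neither of the new bonds. The azides are `[N-]=[N+]=Nc1ccc(F)cc1` for the 4-fluorophenyl member, `[N-]=[N+]=Nc1ccc(Cl)cc1` for the 4-chlorophenyl member, `[N-]=[N+]=Nc1cccc(F)c1` for the 3-fluorophenyl member, `[N-]=[N+]=Nc1c(F)c(F)c(F)c(F)c1F` for the pentafluorophenyl member and `CC(C)N=[N+]=[N-]` for the isopropyl member.

How do these groups sort as drawn? Four of them put a ring of six carbons on N9, and the isopropyl group puts there a carbon with one hydrogen and two methyl groups. Among the four ring groups, the place, number and kind of the halogens are what separate them. In the 4-fluorophenyl and 4-chlorophenyl members a single halogen stands on the ring carbon opposite the one bonded to N9. In the 3-fluorophenyl member a single fluorine stands two bonds from that carbon. In the pentafluorophenyl member every other ring carbon bears a fluorine, including the two right beside the carbon bonded to N9. The 4-fluorophenyl and 4-chlorophenyl members differ in the element alone, at one and the same place.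

How high is the climb to the saddle point in each member? Energies are given in electronic energy at ωB97M-V/def2-TZVP//B3LYP-D3(BJ)/def2-SVP in the gas phase and a barrier is counted from the separated molecules, unless something else is named. Over the five members, in rising order of the barrier in electronic energy above the separated molecules at ωB97M-V/def2-TZVP//B3LYP-D3(BJ)/def2-SVP in the gas phase: the pentafluorophenyl member, 18.6 kcal/mol; the 4-fluorophenyl member, 21.4 kcal/mol, and the 4-chlorophenyl member, 21.5 kcal/mol, and the isopropyl member, 21.6 kcal/mol, and the 3-fluorophenyl member, 21.8 kcal/mol, about the same. The members span a range of 3.2 kcal/mol between the lowest and the highest value of the barrier in electronic energy above the separated molecules at ωB97M-V/def2-TZVP//B3LYP-D3(BJ)/def2-SVP in the gas phase in the series. A second set of electronic energies, taken from the geometry calculations, spans a range of 3.0 kcal/mol between the lowest and the highest value of the barrier in electronic energy above the separated molecules at B3LYP-D3(BJ)/def2-SVP in the gas phase in the series.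

Which other quantity changes along with the barrier? Every product is a ring of five atoms with the varied group on N9. The energy between the two sides of the reaction is the next quantity to ask about. Does the reaction energy change from member to member along with the barrier? In rising order of the reaction energy in electronic energy between the separate, relaxed molecules of the two sides at ωB97M-V/def2-TZVP//B3LYP-D3(BJ)/def2-SVP in the gas phase: the pentafluorophenyl member, -36.1 kcal/mol, and the isopropyl member, -35.7 kcal/mol, about the same; the 3-fluorophenyl member, -34.2 kcal/mol, and the 4-chlorophenyl member, -34.0 kcal/mol, and the 4-fluorophenyl member, -33.9 kcal/mol, about the same.

The saddle point itself comes next, and two terms need a meaning for it: by bond order is meant the Wiberg bond order in the IAO basis, by charge the IAO charge, at B3LYP-D3(BJ)/def2-SVP. How far along the path does it stand? The transition state is early in all five members. In the ring groups, the two forming bonds have made 34% of their change in bond order on average at the transition state of the 4-fluorophenyl member, and the two forming bonds have made 34% of their change in bond order on average at the transition state of the pentafluorophenyl member. Beside these stands the group without a ring: the two forming bonds have made 34% of their change in bond order on average at the transition state of the isopropyl member.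

What are the distances across the two new bonds? Take N9-C6: In rising order of the length of N9-C6 at the transition state: the isopropyl member, 2.15 Å; the 3-fluorophenyl member, 2.19 Å, and the 4-chlorophenyl member, 2.19 Å, and the 4-fluorophenyl member, 2.19 Å, and the pentafluorophenyl member, 2.19 Å, about the same. For N3-C2 the optimised structures have an N3-C2 distance of 2.09 Å at the transition state of the pentafluorophenyl member and an N3-C2 distance of 2.12 Å at the transition state of the isopropyl member. Within a single member, how do the two distances stand to each other? N9-C6 at the transition state of the 4-fluorophenyl member, 2.19 Å, is longer than N3-C2, 2.09 Å. Beside this stand N9-C6 at 2.15 Å and N3-C2 at 2.12 Å at the transition state of the isopropyl member.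

How evenly do the two new bonds change? The computed values are a synchronicity of 0.87 at the transition state of the 4-fluorophenyl member, a synchronicity of 0.86 at the transition state of the pentafluorophenyl member and a synchronicity of 0.91 at the transition state of the isopropyl member.

One quantity remains, the charge on the atoms of the ring. N3 is the end of the azide chain that meets C2, and its charge comes for all five members: In rising order of the charge on N3 at the transition state: the isopropyl member, -0.19 e; the 3-fluorophenyl member, -0.16 e, and the 4-chlorophenyl member, -0.16 e, and the 4-fluorophenyl member, -0.16 e, and the pentafluorophenyl member, -0.14 e, about the same. The other end of the chain is N9, where the calculation has a charge of -0.19 e on N9 at the transition state of the 3-fluorophenyl member, a charge of -0.20 e on N9 at the transition state of the pentafluorophenyl member and a charge of -0.22 e on N9 at the transition state of the isopropyl member. On the alkene side, C6 carries a charge of 0.05 e on C6 at the transition state of the 4-fluorophenyl member and a charge of 0.06 e on C6 at the transition state of the pentafluorophenyl member. At C2 the saddle points have a charge of 0.02 e on C2 and a charge of 0.01 e on C2 at the transition state of the isopropyl member.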